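Let us begin with what the forecaster could see, and what not. It had the drawn structures, the bonds that change, the level, the medium and the question, and it had no number from the calculation. You stand in the same place now. Look at the reaction with me: `CC[C:3]#[N+:9][CH2-:4].CCC(=O)/[CH:5]=[CH:8]\C>>CCC(=O)[C@@H:5]1[CH2:4][N:9]=[C:3](CC)[C@@H:8]1C`.

The step drawn here, read from left to right, is a 1,3-dipolar cycloaddition of a nitrile ylide to an alkene.

Partner A is `[CH2-:4][N+:9]#[C:3]CC`, which bears C3, C4 and N9, and partner B is `C/[CH:8]=[CH:5]\C(=O)CC`, which bears C5 and C8.

What can you read off the drawing? In partner A, C3 carries an ethyl group and a triple bond to N9. N9 carries a formal positive charge and is joined to C4, a methylene end with a formal negative charge. In partner B, C5 and C8 share a double bond. C5 carries the carbonyl group, and C8 carries a methyl group.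

Which bonds must change? Two new bonds form, C3-C8 and C4-C5, while C3-N9 drops to a double bond and C8-C5 drops to a single bond. The drawn product has a five-membered ring. You are asked about the s-cis transition state, with the oxygen of the carbonyl group on C5 on the same side of its bond to C5 as the double bond C8-C5.

What would someone make of this from the structures alone? The forecaster reasoned that partner A was the electron-rich side and partner B the electron-poor one. It expected charge to flow from partner A to partner B. The forecaster judged C8 to be the most electrophilic site of partner B. It reasoned that C3 would carry the nucleophilic character of partner A. C3-C8 should therefore be the shorter forming bond at the transition state. C4-C5 was thought to be noticeably longer, since C5 should be the less electrophilic carbon.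

And the barrier? The forecaster thought partner A very reactive. It expected most of the free-energy cost to come from bringing two molecules together and freezing their rotations. Both forming bonds should still be long at the transition state, and the forecaster concluded that this transition state would be early. The forecaster guessed one value for the barrier and one length for each forming bond.

Now turn to the calculation. How high is the climb?

The setting, unless another is named: free energy (harmonic, 1 atm), ωB97M-V/def2-TZVP//B3LYP-D3(BJ)/def2-SVP, the gas phase, with a barrier measured from the separated molecules. The calculation gives a barrier of 13.4 kcal/mol at ωB97M-V/def2-TZVP//B3LYP-D3(BJ)/def2-SVP in the gas phase, in free energy (harmonic, 1 atm), above the separated molecules. The blind forecast of 18.0 kcal/mol for the barrier in free energy (harmonic, 1 atm) above the separated molecules at ωB97M-V/def2-TZVP//B3LYP-D3(BJ)/def2-SVP in the gas phase was 4.6 kcal/mol too high.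

What lies at the other end of the step? Next comes a reaction energy of -56.5 kcal/mol at ωB97M-V/def2-TZVP//B3LYP-D3(BJ)/def2-SVP in the gas phase, in free energy (harmonic, 1 atm), between the separate, relaxed molecules of the two sides.

Which frontier orbitals should you pair across the two molecules? Partner A has the HOMO of partner A at -5.3 eV at B3LYP-D3(BJ)/def2-SVP and the LUMO of partner A at -0.1 eV at B3LYP-D3(BJ)/def2-SVP. Partner B has the HOMO of partner B at -6.7 eV at B3LYP-D3(BJ)/def2-SVP and the LUMO of partner B at -1.5 eV at B3LYP-D3(BJ)/def2-SVP. The gap from the HOMO of partner A to the LUMO of partner B at B3LYP-D3(BJ)/def2-SVP, 3.8 eV, is smaller than the gap from the HOMO of partner B to the LUMO of partner A at B3LYP-D3(BJ)/def2-SVP, 6.6 eV.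

Now for the geometry. Start with the bond that joins the ethyl-bearing carbon of partner A to the methyl-bearing carbon of partner B. The calculation has C3-C8 measuring 1.53 Å at the product end of the path and C3-C8 measuring 2.32 Å at the transition state. The forecast of 2.25 Å for C3-C8 was 0.07 Å too short, which counts as a hit.

Next, take the bond that joins the methylene end to the carbon bearing the carbonyl group. The optimised structures show C4-C5 measuring 1.56 Å at the product end of the path and C4-C5 measuring 2.77 Å at the transition state. The forecast of 2.60 Å for C4-C5 was 0.17 Å too short.

You have distances now, so what do the electrons say? The charges are IAO charges and the bond orders are of Wiberg's kind, in the IAO basis, at B3LYP-D3(BJ)/def2-SVP. For the two forming bonds, the computed structure has a C3-C8 bond order of 0.26 at the transition state and a C4-C5 bond order of 0.13. For two bonds already present in the partners, it has a C8-C5 bond order of 1.58 and a C4-N9 bond order of 1.50.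

How far has the bonding come, then? C3-C8 has made 25% of its change in bond order, and C4-C5 has made 13% of its change in bond order. The two forming bonds have made 19% of their change in bond order on average. The step has a synchronicity of 0.69 at the transition state.

As for where the saddle point lies along the path, the blind forecast that the transition state would be early holds: the saddle point is early.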